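`N#Cc1ccc([C:2]([S:3][CH2:4][CH:5]=[CH2:7])=[CH2:6])cc1`

A: On C2 sit three groups as drawn: the sulfur S3, the methylene end C6 through a double bond, and a benzene ring that bears a cyano group at the para position. On its other side S3 carries an allyl group, with C4 as the methylene next to sulfur, C5 as the inner carbon and C7 as the terminal methylene, and a double bond joins C5 and C7.

B: And the step as a whole?

A: As drawn it is `N#Cc1ccc([C:2]([S:3][CH2:4][CH:5]=[CH2:7])=[CH2:6])cc1>>N#Cc1ccc([C:2](=[S:3])[CH2:6][CH2:7][CH:5]=[CH2:4])cc1`.

B: Take the heavy atoms in a line. What do you get from C6 to C7?

A: A chain of six atoms: C6, C2, S3, C4, C5, C7. It has a double bond at each end, and S3-C4 is its middle bond.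

B: Which bonds are new, and which are lost?

A: One bond forms and one breaks. C6-C7 forms between the two ends of the chain, and S3-C4 breaks at its middle.

B: What happens to the other four bonds of the chain?

A: C2-S3 rises to a double bond and C4-C5 rises to a double bond. C6-C2 drops to a single bond and C5-C7 drops to a single bond.

B: Which structure does that leave?

A: The thioketone `[CH2:4]=[CH:5][CH2:7][CH2:6][C:2](=[S:3])c1ccc(C#N)cc1`. The benzene ring stays on C2, and C4 is now the methylene end of a terminal double bond. The ring and its cyano group have no bond among those that change, and both sides are neutral as drawn.

B: What shape do the reacting atoms take at the transition state?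

A: They form a ring of six atoms, a chair.

B: How high is the barrier of this step?

A: No structure was relaxed in a solvent: each number there rests on single points at the gas-phase geometries and is set against the gas phase; energies are electronic, at B3LYP-D3(BJ)/def2-SVP, the barrier counted from the minimum at the reactant end of the path; 0.5 kcal/mol or less counts as about the same.

B: The calculation gives this step a barrier of 18.7 kcal/mol in the gas phase.

A: With the conductor-like model, acetonitrile lowers the barrier by 1.0 kcal/mol; toluene lowers it by 0.4 kcal/mol: the second counts as about the same as in the gas phase.

B: With SMD, acetonitrile lowers the barrier by 1.6 kcal/mol; toluene lowers it by 1.1 kcal/mol.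

A: For toluene SMD leaves the barrier 0.7 kcal/mol below the conductor-like model's, the larger of the two gaps between the models.

B: Charges are IAO charges.

A: The labelled atoms are, as drawn, the sulfur S3 and the carbons C2, C4, C5, C6 and C7; at them C6-C7 forms, S3-C4 breaks, C2-S3 and C4-C5 each rise to a double bond, and C6-C2 and C5-C7 each drop to a single bond.

B: The labelled atoms bear 0.23 e less charge, whatever its sign, at the transition state than at the reactant end of the path.

A: Of every 100 steps computed alike whose labelled atoms bear over 0.10 e less charge, signs aside, at the transition state, acetonitrile in the conductor-like model lowers the barrier in 31, leaves it about the same in 36 and raises it in 33: this step is one of the 31 with the lower barrier; in SMD acetonitrile lowers this step's barrier.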